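`C/[N:8]=[C:3](\C)[O:1][C:6](=O)c1ccoc1`

Read from the structures as drawn, methyl groups sit on N8 and on C3, and a furan ring sits next to C6: `C/[N:8]=[C:3](\C)[O:1][C:6](=O)c1ccoc1>>C[N:8]([C:3](C)=[O:1])[C:6](=O)c1ccoc1`. The step drawn here, read from left to right, is a Mumm rearrangement.

How are the reacting atoms joined in the reactant? It is one neutral molecule, an isoimide, with the chain N8, C3, O1, C6. N8 carries its methyl group and a double bond to C3. C3 carries its methyl group, that double bond and a single bond to O1. O1 links C3 to C6, and C6 is a carbonyl carbon with a doubly bonded oxygen of its own.

What else stands on C6? C6 also bears the furan ring, a five-membered ring with one oxygen. The ring is joined to C6 through a ring carbon that has no bond to the ring oxygen. This ring is drawn alike on both sides of the arrow, and so is the carbonyl oxygen on C6; neither carries a label.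

Which bonds change? Four bonds between labelled atoms are involved. O1-C6 breaks, and N8-C6 forms. C3-O1 rises to a double bond, and C3-N8 drops to a single bond. No atom enters or leaves, and reactant and product are isomers.

What is new in the product? The product is an imide. N8 now bears three carbons: its methyl group, C3 and C6. C3 is the carbon of an acetyl group with O1 as its carbonyl oxygen, and C6 is the carbonyl carbon that holds the furan ring.

Gas phase, electronic energies, barriers from the reactant at its lowest located minimum; the geometries come from B3LYP-D3(BJ)/def2-SVP. The barrier of this step: 21.7 kcal/mol at B3LYP-D3(BJ)/def2-SVP; 21.6 kcal/mol at B3LYP-D3(BJ)/def2-TZVP; the move, -0.1 kcal/mol. Of its class 96 steps are computed alike: for them that move has a median of -0.1 kcal/mol, and eight of ten lie between -0.6 kcal/mol and +0.5 kcal/mol: this step lies inside that span. A small median move, -0.1 kcal/mol: what counts on a next step of this class computed alike is the allowance, 0.6 kcal/mol around the barrier at B3LYP-D3(BJ)/def2-SVP with the median added: it held in eight of ten or more of these steps. On this step itself 21.7 kcal/mol with the median added gives 21.6 kcal/mol, 0.0 kcal/mol from the 21.6 kcal/mol at B3LYP-D3(BJ)/def2-TZVP: within that allowance; taken as it is, the barrier at B3LYP-D3(BJ)/def2-SVP misses that at B3LYP-D3(BJ)/def2-TZVP by 0.1 kcal/mol; this step is one of the 96 steps counted.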